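In `[CH2:9]=[CH:1][O:5][CH2:6][C:8](=[CH2:7])OC(C)(C)C` the tert-butoxy group sits on C8. This carbon is joined by a double bond to the methylene end C7 and by a single bond to the methylene carbon C6. C6 is bonded to O5, and O5 carries the vinyl unit made up of C1 and C9. Beyond their neighbours in the chain, C1, C9, C6 and C7 bear only hydrogen. The chain from C7 through C8, C6, O5 and C1 to C9 has six atoms, and its two ends are both methylene carbons, so a bond between them closes a ring.

The whole change is `CC(C)(C)O[C:8]([CH2:6][O:5][CH:1]=[CH2:9])=[CH2:7]>>CC(C)(C)O[C:8](=[CH2:6])[CH2:7][CH2:9][CH:1]=[O:5]`. C9-C7 forms and O5-C6 breaks. C1-O5 rises to a double bond and C6-C8 rises to a double bond, while C9-C1 drops to a single bond and C8-C7 drops to a single bond. In the product `[CH2:6]=[C:8]([CH2:7][CH2:9][CH:1]=[O:5])OC(C)(C)C` the tert-butoxy group is still on C8, and C1 has become an aldehyde carbon. Both paths make and break exactly these bonds. They go by the names chair and boat, after the shape of the ring of six reacting atoms at the transition state.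

The forecaster reasoned that the chair would keep the two reacting double bonds staggered and the hydrogens on the ring ends out of eclipsing contact. The forecaster pictured the boat as an eclipsed array that would bring C8 and C1 close across the ring at a cost in repulsion. The forecaster argued that the bare carbons C1, C9, C6 and C7 would leave nothing to undermine the chair. The tert-butoxy group should point outward in both shapes and should not set them apart much. The forecaster expected that the chair path would have the lower barrier, and it guessed a figure for the gap by which that path would lie below the other.

Barriers are counted from the reactant at its lowest located minimum; unless something else is named they are given in electronic energy, in the gas phase, at ωB97M-V/def2-TZVP//B3LYP-D3(BJ)/def2-SVP. The blind forecast that the chair path would have the lower barrier holds: the barrier in electronic energy above the reactant at its lowest located minimum at ωB97M-V/def2-TZVP//B3LYP-D3(BJ)/def2-SVP in the gas phase on the boat path, 39.1 kcal/mol, is higher than that on the chair path, 36.5 kcal/mol. Concerning the gap between the two paths, the blind forecast of 5.0 kcal/mol for the gap by which the chair path would lie below the other, both barriers taken in electronic energy above the reactant at its lowest located minimum at ωB97M-V/def2-TZVP//B3LYP-D3(BJ)/def2-SVP in the gas phase, came out 2.4 kcal/mol too large.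

Each saddle point holds the atoms C1, C9, C7, C8, C6 and O5 in its ring. The forming bond there is C9-C7 and the breaking bond is O5-C6. Their change calls for a measure: bond orders are Wiberg bond orders in the IAO basis, at B3LYP-D3(BJ)/def2-SVP. How far has each of the two come at the saddle point of each path? At the chair transition state, C9-C7 is less advanced than O5-C6, and at the boat transition state, O5-C6 is further along than C9-C7. The place of the saddle points along their paths comes next: the transition state is central in both paths. Bond by bond, the two paths are about the same in the mean share of their change in bond order that the two forming and breaking bonds have made, the share of its change in bond order that C9-C7 has made, the share of its change in bond order that O5-C6 has made and the synchronicity, all at the transition state.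

The two paths also share their end points, the structures drawn above. The reaction energy in electronic energy between the separate, relaxed molecules of the two sides at ωB97M-V/def2-TZVP//B3LYP-D3(BJ)/def2-SVP in the gas phase on the boat path, -19.9 kcal/mol, and that on the chair path, -19.9 kcal/mol, are about the same. What remains is the energy of the two saddle points: the barrier in electronic energy above the reactant at its lowest located minimum at ωB97M-V/def2-TZVP//B3LYP-D3(BJ)/def2-SVP in the gas phase of the chair path lies 2.6 kcal/mol below that of the boat path. The chair path is favoured over the boat path, of the paths computed. A second pair of barriers comes with the geometries themselves: the barrier in electronic energy above the reactant at its lowest located minimum at B3LYP-D3(BJ)/def2-SVP in the gas phase on the boat path, 33.2 kcal/mol, is higher than that on the chair path, 30.9 kcal/mol.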